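How far along its path does the saddle point of the step `N#CC[C:6]#[N+:2][S-:3].C[C:1]1=[CH:8]CCC1=O>>C[C@:1]12C(=O)CC[C@H:8]1[S:3][N:2]=[C:6]2CC#N` lie, and where does that place it among the steps of its class?

C6-C1 and S3-C8 are the two bonds that have to be made. No bond breaks outright: C6-N2 drops from a triple to a double bond, and C1-C8 drops to a single bond. As drawn, from left to right, this step is a 1,3-dipolar cycloaddition of a nitrile sulfide to an alkene.

The nitrile sulfide `N#CC[C:6]#[N+:2][S-:3]` is built on a chain of three atoms, C6, N2 and S3, with a formal positive charge on N2 and a formal negative charge on S3. C6, the carbon end of that chain, carries a cyanomethyl group: a methylene joined to a cyano group. The alkene `C[C:1]1=[CH:8]CCC1=O` is a cyclopentenone, a five-membered ring with one ketone group. Its double bond is C1-C8, and the two alkene carbons are unlike. C1 carries a methyl group and is joined directly to the ketone carbon. C8 carries one hydrogen and is joined to a ring methylene.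

The pairing of the ends is plain from the labels: the carbon end of the chain, C6, bonds to the methyl-bearing C1, and the sulfur end, S3, bonds to the hydrogen-bearing C8. In the product `C[C@:1]12C(=O)CC[C@H:8]1[S:3][N:2]=[C:6]2CC#N`, C1 has four carbon neighbours: the methyl group, the ketone carbon, C8 and C6. C8 holds S3, C1, its ring methylene and its hydrogen. C6 keeps the cyanomethyl group and has a double bond to N2, and N2 has a single bond to S3. The new ring runs through C1, C6, N2, S3 and C8. The product holds two five-membered rings that share one bond, one of them with a sulfur and a nitrogen in it. The formal charges of the chain are gone, the ketone group and the cyano group stand as they were, and C1 and C8 are drawn as stereocentres.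

A bond's progress is the share made of its change in Wiberg bond order from end to end of the path; the energies, electronic, in the gas phase, at B3LYP-D3(BJ)/def2-SVP, count from the complex of the two partners. The step has a barrier of 11.8 kcal/mol and a reaction energy of -31.3 kcal/mol. The saddle point has C6-C1 at 2.28 Å (bond order 0.25) and S3-C8 at 2.58 Å (bond order 0.34). There the two forming bonds have come 31% of their way on the mean; in its class, 410 steps computed alike, the median is 27% and eight of ten lie between 22% and 32%: this step lies at the upper edge of that span, within a point of its end. Up to a reaction energy of -33.6 kcal/mol, their median, these steps make up the more downhill half, with saddle points at a median of 26%; the other half at 29%: in this class the bonds have come less far at the saddle points of the more downhill steps; this step is of the less downhill half. Three classes, computed alike and ordered by their median reaction energies, each with that median and, behind it, the median of how far the bonds have come at its saddle points: this step's own class, 410 steps: -33.6 kcal/mol, 27%; 43 steps of the kind a 4 pi electrocyclic ring closure of a pentadienyl cation: -19.5 kcal/mol, 29%; 284 steps of the kind a four-electron ring opening of a 1-azetine: -6.2 kcal/mol, 46%. A next step of this step's class has 5 points to allow for around the class's median: eight of ten or more of its steps keep within that; less far the more downhill that next step is. This step's reaction energy is better taken from ωB97M-V/def2-TZVP, which on the same geometries gives -41.6 kcal/mol. At ωB97M-V/def2-TZVP the median reaction energy for this step's class would be about -44 kcal/mol in place of -33.6 kcal/mol.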